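Look at the drawing, `C[C:2](=[C:5]=N)[CH:4]=[O:9]>>[H]/N=[C:5]1/[CH:4]2[O:9][C:2]12C`, and ask what sits on the atoms that react. C2 carries a methyl group, C4 is the carbon of an aldehyde group with its one hydrogen, and C5 carries a nitrogen that bears a hydrogen. A carbon-carbon bond forms, a carbon-oxygen bond forms, a carbon-carbon double bond becomes a single bond and a carbon-oxygen double bond becomes a single bond: this step and the other members of its class, steps that start from one molecule, taken from a public data set and computed anew, share this pattern of bonds. The sorting looks at the changing bonds and at which of them share an atom, at nothing beyond in the molecule; the members hold up to 9 non-hydrogen atoms. What is the reactant, then? It is one open-chain molecule, a ketenimine: C2 is doubly bonded to C5, C5 is doubly bonded to the nitrogen, and the aldehyde group hangs on C2 by a single bond. Which bonds are new? Two bonds form: C4-C5 joins the aldehyde carbon to the carbon that holds the nitrogen, and C2-O9 joins the aldehyde oxygen to the carbon that holds the methyl group. C2-C5 drops to a single bond, and C4-O9 drops to a single bond. At the saddle point the reacting atoms C2, C5, C4 and O9 form a ring of four atoms. And what do you have in the product, `[H]/N=[C:5]1/[CH:4]2[O:9][C:2]12C`? Two three-membered rings are fused at C2 and C4: one is closed by C5, the other by O9. C2 now bears the methyl group and O9, and C4 bears its hydrogen and O9. The geometries come from B3LYP-D3(BJ)/def2-SVP; the barriers, electronic energies in the gas phase, count from the minimum at the reactant end of the path. From M06-2X/def2-TZVP to ωB97M-V/def2-TZVP this step's barrier goes from 86.7 kcal/mol to 86.2 kcal/mol: by -0.5 kcal/mol. That move has a median of -1.8 kcal/mol in its class (118 steps computed alike) and runs from -2.7 kcal/mol to -0.7 kcal/mol in eight of ten: this step lies over the upper end of that span. The barrier at ωB97M-V/def2-TZVP of a next step computed alike is estimated by its barrier at M06-2X/def2-TZVP with the class's median added, give or take 1.1 kcal/mol: it held in eight of ten or more of these steps. If nothing is added, this step's barrier at M06-2X/def2-TZVP is 0.5 kcal/mol off the one at ωB97M-V/def2-TZVP; once the median is added the distance is 1.3 kcal/mol (the sum: 84.9 kcal/mol): outside the allowance; here the barrier at M06-2X/def2-TZVP taken as it is lies nearer than the sum. This step is one of the 118 steps counted.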